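`C[N-:5][N+:8]#[C:6]c1cc(F)cc(F)c1.C[N:7]=[CH2:2]`

Let us begin with the ring of five atoms in which the bonds change: N5, N8 and C6 come from one partner, N7 and C2 from the other. Here is what we have on the board: `C[N-:5][N+:8]#[C:6]c1cc(F)cc(F)c1.C[N:7]=[CH2:2]>>C[N:5]1[N:8]=[C:6](c2cc(F)cc(F)c2)[N:7](C)[CH2:2]1`. As drawn, from left to right, this step is a 1,3-dipolar cycloaddition of a nitrile imine to an imine.

We read the left side atom by atom. In one partner a methyl group sits on N5, and N5 carries the formal negative charge. N8, next to it, carries the formal positive charge and is joined by a triple bond to C6. C6 bears a phenyl ring with two fluorine atoms on it. In the other partner, N7 also carries a methyl group and is joined by a double bond to C2, a methylene end.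

On the right side those five atoms make up a ring, and the formal charges are gone. C6-N7 and N5-C2 are the new bonds: two bonds form. C6-N8 is drawn double on this side, where it was triple, and N7-C2 drops to a single bond. N5-N8 is drawn single on both sides. C6 keeps its phenyl ring, and N5 and N7 keep their methyl groups.

Several things stay open for us: the place of the transition state, its height, and the order in which the new bonds change. Two conventions go on the board. We note that what follows is electronic energy at B3LYP-D3(BJ)/def2-SVP in the gas phase, with each barrier counted from the complex of the two partners, wherever nothing else is named. We also note that by bond order is meant the Wiberg bond order in the IAO basis.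

Now we walk from the left side of the reaction, with our eyes on C6 and N7 and on N5 and C2. 1% into the stretch of the path in which the bonds change, the electronic energy at B3LYP-D3(BJ)/def2-SVP in the gas phase stands at 3.4 kcal/mol above the complex of the two partners; C6-N7 is 2.53 Å long (bond order 0.06), N5-C2 is 2.73 Å long (0.06).

Where does the transition state lie? The transition state is reached at 21% of the stretch of the path in which the bonds change. How high does it stand? The climb to it comes out as a 6.1 kcal/mol barrier at B3LYP-D3(BJ)/def2-SVP in the gas phase, in electronic energy, above the complex of the two partners. Beside that stands a 7.8 kcal/mol barrier at ωB97M-V/def2-TZVP//B3LYP-D3(BJ)/def2-SVP in the gas phase, in electronic energy, above the complex of the two partners.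

How far have the two forming bonds come at the transition state? At the transition state the two forming bonds stand, on average, at 19% of their change in bond order; under 40% counts as early and over 60% as late, so it is early; the per cent of the stretch measures something else, the place on the way.

Do C6-N7 and N5-C2 change together or one after the other? Along the path C6-N7 changes before N5-C2. In the calculation, the path runs in two stages through a single transition state, with no minimum between them. C6-N7 reaches half of its change at 34% of the stretch of the path in which the bonds change; N5-C2 reaches half of its change at 68% of that stretch.

Now we look once more at C6-N7 and N5-C2. 51% into the stretch of the path in which the bonds change, the electronic energy at B3LYP-D3(BJ)/def2-SVP in the gas phase stands at 14.1 kcal/mol below the complex of the two partners; C6-N7 is 1.51 Å long (bond order 0.94), N5-C2 is 2.30 Å long (0.37). From the point at 51% of that stretch the energy has 40.4 kcal/mol yet to fall to the minimum at the product end of the path. For the step as drawn the calculation gives a -54.5 kcal/mol reaction energy at B3LYP-D3(BJ)/def2-SVP in the gas phase, in electronic energy, between the minima at the two ends of the path.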